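Notes to self on this cycloaddition, starting with what the drawings say. The diene is `[CH2:7]=[CH:2]/[CH:9]=[CH:8]/OC(C)=O`, a four-carbon chain C8, C9, C2, C7, with the acetate oxygen attached to C8 and a plain methylene end at C7. The partner is `N#C/[CH:6]=[CH:4]\C#N`, where C6 and C4 each carry one cyano group, on the same side of the double bond. The labelled reaction is `CC(=O)O/[CH:8]=[CH:9]/[CH:2]=[CH2:7].N#C/[CH:6]=[CH:4]\C#N>>CC(=O)O[C@H:8]1[CH:9]=[CH:2][CH2:7][C@@H:6](C#N)[C@H:4]1C#N`. C7-C6 forms and C8-C4 forms. C7-C2, C9-C8 and C6-C4 each drop to a single bond. C2-C9 rises to a double bond. The product is a cyclohexene with the acetate and the two cyano groups on three neighbouring ring carbons. At the saddle point the reacting atoms make a ring of six atoms, and the approach is endo.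

What would one expect without a computer? The forecaster reasoned that the ester oxygen on C8 feeds electron density into the diene chain and that the two cyano groups pull density out of the other double bond. It reasoned that this pairing should bring the barrier well below that of a plain diene with a plain alkene. For the reaction energy the forecaster argued that trading two pi bonds for two sigma bonds would be strongly downhill. It thought that conjugation lost on both partners, and two cyano groups on adjacent ring carbons, should leave the value somewhat less negative than in the unsubstituted case.

Now the numbers. Convention for these notes: the level is ωB97M-V/def2-TZVP//B3LYP-D3(BJ)/def2-SVP in the gas phase and the energies are given in electronic energy, unless something else is named; a barrier is counted from the separated molecules. For the endo saddle point the calculation finds a barrier in electronic energy above the separated molecules at ωB97M-V/def2-TZVP//B3LYP-D3(BJ)/def2-SVP in the gas phase that comes to 13.4 kcal/mol. The blind forecast of 14.0 kcal/mol for the barrier in electronic energy above the separated molecules at ωB97M-V/def2-TZVP//B3LYP-D3(BJ)/def2-SVP in the gas phase came out 0.6 kcal/mol too high, which counts as a hit. The product side comes out with a reaction energy in electronic energy between the separate, relaxed molecules of the two sides at ωB97M-V/def2-TZVP//B3LYP-D3(BJ)/def2-SVP in the gas phase that comes to -48.5 kcal/mol. On that energy, the blind forecast of -38.0 kcal/mol for the reaction energy in electronic energy between the separate, relaxed molecules of the two sides at ωB97M-V/def2-TZVP//B3LYP-D3(BJ)/def2-SVP in the gas phase came out 10.5 kcal/mol too high.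

From where is the barrier counted? The two partners form a complex ahead of the saddle point, and with that complex as the zero one gets a barrier in electronic energy above the complex of the two partners at ωB97M-V/def2-TZVP//B3LYP-D3(BJ)/def2-SVP in the gas phase that comes to 18.5 kcal/mol. At the level of the geometries, counted from the complex of the two partners the barrier in electronic energy at B3LYP-D3(BJ)/def2-SVP in the gas phase is 6.9 kcal/mol higher than counted from the separated molecules. The depth of the complex is no sharp number here: in a double-zeta basis close partners borrow each other's basis functions, and that lowers both the complex and the transition state by a few kcal/mol against the separated molecules.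

Next, other levels on the same geometries: with the saddle point and the minima on both sides kept as optimised at B3LYP-D3(BJ)/def2-SVP, the barrier in electronic energy above the separated molecules in the gas phase comes to 7.3 kcal/mol at B3LYP-D3(BJ)/def2-SVP, 10.4 kcal/mol at M06-2X/6-311+G(d,p), 9.1 kcal/mol at M06-2X/6-31G(d) and 13.4 kcal/mol at ωB97M-V/def2-TZVP. Against the geometry's own level, going from B3LYP-D3(BJ)/def2-SVP to M06-2X/6-311+G(d,p)//B3LYP-D3(BJ)/def2-SVP, in electronic energy in the gas phase, raises the barrier, counted from the separated molecules, by 3.0 kcal/mol. With the other basis, going from B3LYP-D3(BJ)/def2-SVP to M06-2X/6-31G(d)//B3LYP-D3(BJ)/def2-SVP, in electronic energy in the gas phase, raises the barrier, counted from the separated molecules, by 1.8 kcal/mol.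

Solvent models close the notes. For acetonitrile, going from the gas phase to the SMD (solvation model based on density) continuum model of acetonitrile at B3LYP-D3(BJ)/def2-SVP, in electronic energy, moves the barrier, counted from the separated molecules, by 0.2 kcal/mol, which counts as about the same. For toluene, going from the gas phase to the SMD (solvation model based on density) continuum model of toluene at B3LYP-D3(BJ)/def2-SVP, in electronic energy, moves the barrier, counted from the separated molecules, by 0.6 kcal/mol, which counts as about the same.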